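What has to happen for `[CH:8]#[N+:9][CH2-:7]` and `C[C:1]#[C:2]CC` to become `CC[C:2]1=[C:1](C)[CH:8]=[N:9][CH2:7]1`? Two bonds form: C8-C1 is a new bond, and C7-C2 is a new bond. The drawn structures show what goes with them. C1-C2, a triple bond in the alkyne, drops to a double bond in the product, and so does the C8-N9 triple bond. C7 carries the formal negative charge in the three-atom partner and N9 the positive one; in the product both atoms are neutral. C8, N9 and C7 are joined in a chain, and C1 and C2 are joined to each other, so a five-membered ring closes. With labels the step is `[CH:8]#[N+:9][CH2-:7].CC[C:2]#[C:1]C>>CC[C:2]1=[C:1](C)[CH:8]=[N:9][CH2:7]1`.

That is all the drawing can tell. How high is the saddle point between the two sides? And what does such a number rest on? Before any energy is quoted, the convention has to be known: energies are given in electronic energy at B3LYP-D3(BJ)/def2-SVP in the gas phase, unless something else is named, and a barrier is counted from the separated molecules. The saddle point and the minima on both sides were optimised at B3LYP-D3(BJ)/def2-SVP; every other level named below is a single point on those structures.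

What does the geometry's own level give for the climb? The calculation finds a 10.0 kcal/mol barrier in electronic energy above the separated molecules at B3LYP-D3(BJ)/def2-SVP in the gas phase.

How does the number look when the same structures are handed to other levels? Taking the levels by name, the next result is a 15.9 kcal/mol barrier in electronic energy above the separated molecules at B3LYP/def2-SVP//B3LYP-D3(BJ)/def2-SVP in the gas phase. After that comes a 14.2 kcal/mol barrier in electronic energy above the separated molecules at B3LYP/6-31G(d)//B3LYP-D3(BJ)/def2-SVP in the gas phase. Then the structures yield an 11.6 kcal/mol barrier in electronic energy above the separated molecules at M06-2X/6-311+G(d,p)//B3LYP-D3(BJ)/def2-SVP in the gas phase.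

What lies on the product side? The computed value is a -89.5 kcal/mol reaction energy in electronic energy between the separate, relaxed molecules of the two sides at B3LYP-D3(BJ)/def2-SVP in the gas phase.

How large is each shift, and which way does it go? The order of levels stays as it was. Set against B3LYP-D3(BJ)/def2-SVP, B3LYP/def2-SVP//B3LYP-D3(BJ)/def2-SVP raises the barrier, counted from the separated molecules, by 5.9 kcal/mol, both in electronic energy in the gas phase. Next, set against B3LYP-D3(BJ)/def2-SVP, B3LYP/6-31G(d)//B3LYP-D3(BJ)/def2-SVP raises the barrier, counted from the separated molecules, by 4.2 kcal/mol, both in electronic energy in the gas phase. Finally, set against B3LYP-D3(BJ)/def2-SVP, M06-2X/6-311+G(d,p)//B3LYP-D3(BJ)/def2-SVP raises the barrier, counted from the separated molecules, by 1.6 kcal/mol, both in electronic energy in the gas phase.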